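Bonds to make and break in `C1COC([C:6](C2OCCO2)=[O+:7][O-:2])O1>>C1COC([C:6]2(C3OCCO3)[O:2][O:7]2)O1`: C6-O2 is the one new bond, C6-O7 drops to a single bond, and no bond breaks. O2 and O7 stay joined to each other on both sides of the arrow.

Now the rest of the drawing. C6 carries two identical groups, each a five-membered ring with two oxygens, attached through the ring carbon that sits between those oxygens. Both of these rings are drawn alike on the two sides, so the action is confined to C6, O2 and O7. In the reactant, C6 is doubly bonded to O7, O7 has the formal plus charge, and O2 has the formal minus charge. In the product the formal charges are gone, and C6, O2 and O7 make a three-membered ring, with C6 holding four single bonds.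

As drawn, from left to right, this step is a closure of a carbonyl oxide to a dioxirane.

The saddle point and the minima on both sides were optimised at B3LYP-D3(BJ)/def2-SVP, and every other level here is a single point on those structures. Open questions for later reference: how high is the saddle point above the reactant, where does the product lie relative to the reactant, and how far do those two numbers differ from level to level? For each level I want three entries: barrier, reaction energy and shift of the barrier.

The setting, unless another is named: electronic energy, B3LYP-D3(BJ)/def2-SVP, the gas phase; a barrier is measured from the reactant at its lowest located minimum.

Start with the level of the geometry. The calculation finds a barrier above the reactant at its lowest located minimum, in electronic energy at B3LYP-D3(BJ)/def2-SVP in the gas phase that comes to 18.6 kcal/mol. For the product end of the path, the optimised structures give a reaction energy of -24.8 kcal/mol between the reactant and the product, each at its lowest located minimum, in electronic energy at B3LYP-D3(BJ)/def2-SVP in the gas phase.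

Next, with the basis set of the geometry's level kept, a single point yields a barrier above the reactant at its lowest located minimum, in electronic energy at B3LYP/def2-SVP//B3LYP-D3(BJ)/def2-SVP in the gas phase that comes to 19.5 kcal/mol. The product end comes out with a reaction energy of -24.5 kcal/mol between the reactant and the product, each at its lowest located minimum, in electronic energy at B3LYP/def2-SVP//B3LYP-D3(BJ)/def2-SVP in the gas phase. With B3LYP-D3(BJ)/def2-SVP as the reference, B3LYP/def2-SVP//B3LYP-D3(BJ)/def2-SVP moves the barrier, counted from the reactant at its lowest located minimum, by no more than 0.9 kcal/mol, which counts as about the same, in electronic energy in the gas phase.

Last, with functional and basis set both different from those of the geometry's level, the saddle point stands at a barrier above the reactant at its lowest located minimum, in electronic energy at M06-2X/6-311+G(d,p)//B3LYP-D3(BJ)/def2-SVP in the gas phase that comes to 19.2 kcal/mol. On the product side, this single point has a reaction energy of -31.7 kcal/mol between the reactant and the product, each at its lowest located minimum, in electronic energy at M06-2X/6-311+G(d,p)//B3LYP-D3(BJ)/def2-SVP in the gas phase. With B3LYP-D3(BJ)/def2-SVP as the reference, M06-2X/6-311+G(d,p)//B3LYP-D3(BJ)/def2-SVP moves the barrier, counted from the reactant at its lowest located minimum, by no more than 0.6 kcal/mol, which counts as about the same, in electronic energy in the gas phase.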